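`C/[CH:4]=[N+:9](/C)[O-:5].C1COC([C:3]#[N:2])O1>>C[C@H:4]1[N:9](C)[O:5][C:3](C2OCCO2)=[N:2]1`

`C/[CH:4]=[N+:9](/C)[O-:5].CCC[C:3]#[N:2]>>CCC[C:3]1=[N:2][C@@H:4](C)[N:9](C)[O:5]1`

The two reactions drawn here belong to one class: read from left to right, each is a 1,3-dipolar cycloaddition of a nitrone to a cyano group.

The single change between the two structures is the group on C3, the carbon of the cyano group. In the 1,3-dioxolan-2-yl member that group is a saturated five-membered ring of three carbons and two oxygens, joined to C3 through the ring carbon that stands between the two oxygens; in the propyl member it is an unbranched chain of three carbons. The nitrone is the same molecule in both reactions: C4 carries a methyl group and a hydrogen and is double-bonded to N9, which carries a second methyl group, a formal positive charge and O5, with its formal negative charge. The cyano group is the triple bond N2-C3. In both reactions two bonds form, C4-N2 and O5-C3, and no bond breaks outright. C4-N9 drops to a single bond, and N2-C3 is drawn double in the product. The changed group stands directly on C3, an atom that gains a bond. Each product is a neutral five-membered ring running O5, C3, N2, C4, N9, with the changed group still on C3, one methyl group on C4 and the other on N9.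

Each structure is optimised at B3LYP-D3(BJ)/def2-SVP, and the harmonic frequencies are computed on it at the same level; the zero of both barriers is the separated molecules; gaps of 1.0 kcal/mol or less are left uncalled; all barriers here come from one level, B3LYP-D3(BJ)/def2-SVP, in the gas phase; a free energy here means 298.15 K and an ideal gas at 1 atm for every molecule; from two separated molecules a barrier in free energy also counts the free motion that is lost when the two move as one at the saddle point, which the electronic energy leaves out. The 1,3-dioxolan-2-yl member comes to a barrier of 6.4 kcal/mol in electronic energy, the propyl member to one of 10.0 kcal/mol: the 1,3-dioxolan-2-yl member has the lower barrier, by 3.6 kcal/mol. The barriers in free energy are 21.2 kcal/mol for the 1,3-dioxolan-2-yl member and 24.6 kcal/mol for the propyl member; the gap is 3.4 kcal/mol, and the lower barrier is the 1,3-dioxolan-2-yl member's. From electronic energy to free energy the 1,3-dioxolan-2-yl member's barrier moves by +14.8 kcal/mol and the propyl member's by +14.6 kcal/mol; with its sign, as the propyl member's barrier less the 1,3-dioxolan-2-yl member's, the gap reads +3.6 kcal/mol and then +3.4 kcal/mol: a move of 0.2 kcal/mol. Taking the counted pairs of the class together, 36 pairs of 31 reactions, a gap moves by 0.3 kcal/mol in the median where a barrier moves by 14.0 kcal/mol (sizes alone), and by 0.6 kcal/mol or less in eight pairs of ten; counted over the 26 pairs whose gap is called in electronic energy: the same order in free energy in 25, the other order in none, too close to call in 1; this pair is among those counted. Where a further pair of the class comes in, the gap in electronic energy stands for the gap in free energy, give or take 0.6 kcal/mol in eight cases of ten; a single barrier is another matter: its median move, 14.0 kcal/mol, is at least twice the gap's, 0.3 kcal/mol; none of these numbers says how accurate the harmonic treatment is. Worked on this pair: a move of 0.2 kcal/mol, within the allowance of 0.6 kcal/mol; the 1,3-dioxolan-2-yl member has the lower barrier in electronic energy and in free energy alike: the order holds.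

How often such an estimate holds was counted on some computed cases of the class; for further cases it may hold less often.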